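What sits at the reacting atoms can be read from the drawing of the step: `C/[N:4]=[N+:6](\C)[N-:9]C(=O)C(F)F.N#CC[C:1]#[CH:3]>>C[N:4]1[N:6](C)[N:9](C(=O)C(F)F)[C:1](CC#N)=[CH:3]1`. As drawn, from left to right, this step is a 1,3-dipolar cycloaddition of an azimine to an alkyne. One molecule is a chain of three nitrogen atoms. N4 carries a methyl group and is drawn double-bonded to N6. N6 carries another methyl group and the formal positive charge. N9, joined to N6 by a single bond, carries the formal negative charge and a difluoroacetyl group, whose carbonyl carbon stands directly on N9. The other molecule is an alkyne whose terminal carbon, C3, carries one hydrogen. Its inner carbon, C1, carries a methylene group, and that methylene group carries the cyano group. Two bonds form, both between the two molecules. N4-C3 forms between the methyl-bearing end of the nitrogen chain and the terminal alkyne carbon, and N9-C1 forms between the acylated end and the inner alkyne carbon. N4-N6 drops to a single bond. C3-C1 is drawn triple in the alkyne and double in the product. The product is a five-membered ring of N4, N6, N9, C1 and C3, and it carries no formal charge, each of its three nitrogen atoms having three single bonds. Each barrier stands above the separated molecules; one level serves throughout, B3LYP-D3(BJ)/def2-SVP, and the energies are electronic; the geometries are those optimised in the gas phase, and a solvent model enters by single-point energies on them. In a conductor-like polarizable continuum model of acetonitrile this step's barrier is 8.1 kcal/mol; in the SMD (solvation model based on density) continuum model of acetonitrile it is 7.1 kcal/mol, a shift of -1.0 kcal/mol with the change of model. Among the steps counted for the class, 418 in all, the shift of the barrier has -1.0 kcal/mol as its median and -1.5 kcal/mol to -0.5 kcal/mol as the span of eight in ten; this step is one of the counted; it lies within that span. For a further step that belongs to this class, the barrier in the conductor-like model of acetonitrile less 1.0 kcal/mol serves as the estimate of the one in the SMD model of acetonitrile, the margin being 0.5 kcal/mol (so far does the span reach from its median); the margin is on the shift alone, not on how true either model is. For the step at hand, 8.1 kcal/mol less 1.0 kcal/mol gives 7.1 kcal/mol, the very value computed in the SMD model of acetonitrile, to the tenth; with nothing taken off the gap would be 1.0 kcal/mol. On the same geometries the more reliable ωB97M-V/def2-TZVP puts this step's gas-phase barrier 7.0 kcal/mol higher than B3LYP-D3(BJ)/def2-SVP does.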